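The question is which bonds are new and which are gone between the two sides of the step `C[C:8]#[N+:2][C-:6](c1ccccc1F)[CH:7]=[CH2:1]>>C[C:8]1=[N:2][C:6](c2ccccc2F)=[CH:7][CH2:1]1`.

On the left, an ortho-fluorophenyl group sits on C6 and a methyl group on C8, and C6 also carries a vinyl group made up of C7 and C1, with C1 as its methylene end. The step drawn here, read from left to right, is a 1,5-electrocyclisation of a C-vinyl nitrile ylide. The left-hand molecule is an open chain that runs from C8 through N2 and C6 to C1. It bears two formal charges, plus on N2 and minus on C6, and it has a triple bond at C8-N2 and a double bond at C7-C1. The right-hand molecule is a neutral compound with a five-membered ring of one nitrogen and four carbons. The new bond is C8-C1, which joins the two ends of the chain. It links a carbon bearing a methyl group to a methylene carbon that has two hydrogens and no other substituent. No bond breaks as drawn. On the product side, C8-N2 is a double bond, and N2 is a neutral ring nitrogen. C7-C1 drops to a single bond, and C6-C7 rises to a double bond. C6, which held the formal negative charge on the left, is an uncharged ring carbon carrying the fluorophenyl group.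

The level is B3LYP-D3(BJ)/def2-SVP in the gas phase, for geometries and harmonic frequencies too; each reaction energy is the difference between the reactant and the product, each at its lowest located minimum: what the product side has, less what the reactant side has; the class is one in which one molecule becomes another; 298.15 K, every species an ideal gas at 1 atm. This step's reaction energy is -45.0 kcal/mol in electronic energy and -41.3 kcal/mol in free energy: a correction of +3.7 kcal/mol. Of this correction +1.0 kcal/mol is zero-point energy and thermal enthalpy and +2.7 kcal/mol the entropy term. Taking every class together, over 14,077 computed steps in which one molecule becomes another, none larger than 26 non-hydrogen atoms, the median of the corrections is 0.0 kcal/mol and four in five fall between -1.7 kcal/mol and +2.8 kcal/mol; without a class to go by, the estimate is the electronic reaction energy itself, give or take 2.8 kcal/mol. Set apart as this class, 99 counted steps show a median correction of +3.4 kcal/mol, with +2.6 kcal/mol to +4.0 kcal/mol for four in five; this step lies inside that range. Knowing the class sharpens the estimate: add 3.4 kcal/mol to the electronic reaction energy of a further step to reach the one in free energy, margin 0.8 kcal/mol, as far as that range reaches from the median; both margins are on the correction between the two kinds of energy, neither on the level's own error. This step by the coarser rule: -45.0 kcal/mol unchanged, against -41.3 kcal/mol from the calculation, a gap of 3.7 kcal/mol, outside that rule's margin of 2.8 kcal/mol. The class's rule, worked likewise: -45.0 kcal/mol plus 3.4 kcal/mol gives -41.6 kcal/mol, 0.3 kcal/mol from the computed -41.3 kcal/mol, inside the class's margin of 0.8 kcal/mol; of the two the class's rule lands nearer. With the geometries unchanged, a better level, ωB97M-V/def2-TZVP, gives this step an electronic reaction energy of -53.9 kcal/mol.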